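The case under discussion is `CN1CCN(c2c[cH:5][c:10](-[c:8]3[cH:1]ccc[c:3]3[CH3:2])[c:7]([C:6](=O)N(C)Cc3cc(C(F)(F)F)cc(C(F)(F)F)c3)n2)CC1`. OrbMol v2 (a neural network potential) produced the energies and coordinates. Read from one end, the drawing opens with a methyl group on a nitrogen of a piperazine ring, a six-membered ring holding two nitrogens. The opposite nitrogen of that ring is bonded to a pyridine ring, at a carbon beside the ring nitrogen. On the far side of that ring nitrogen an amide arm leaves the ring; the amide nitrogen carries a methyl group and a benzyl group, and the benzyl ring bears two trifluoromethyl groups. The next ring atom, C10, is bonded to C8 of a benzene ring, and C8-C10 is the moving part. No bond forms or breaks along the way.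

The motion is a turn about the bond between two aromatic rings, through the plane. Next to the axis, C3 bears a methyl group, C1 bears a hydrogen, C7 bears an acyl carbon and C5 bears a hydrogen. The labels H2, H5 and H1 mark the hydrogens that enter the contacts below, and C6 is the amide carbon.

The drawing leaves several matters open. Which atoms face each other when the two rings share a plane? How far from that plane do the rings rest at either end of the motion? How tight do the contacts on each edge become, and does the axis or the angle at C10 give way? How tall is the saddle, and where does the end lie against the start?

The shape comes first, then the energies. In the flat form C3 lines up with C5, and C1 with C7. At the start the angle between the two ring planes is about 80°, at the saddle point 2°, at the end about 65°. At the saddle point the torsion angle C3-C8-C10-C7 comes to 176°. Where C3 passes C5, H2···H5 closes to 1.94 Å at the transition state. On the edge where C1 faces C7, the closest contact at the saddle point is H1···C6 at 2.09 Å. The potential stands in for ωB97M-V with def2-TZVPD. At the saddle point the angle C8-C10-C7 comes to 124°; it is 122° at the start and 123° at the end. C8-C10 is 1.49 Å at the start, 1.50 Å at the saddle point and 1.49 Å at the end.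

The measure is gas-phase electronic energy, from the starting minimum. The path crosses a saddle point 12.3 kcal/mol above the start. A single starting conformer underlies the barrier. From the end, the molecule faces a return barrier of 11.3 kcal/mol. The end lies 1.0 kcal/mol above the start. Only this passage was computed, not the one that brings C3 past C7.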